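Which bonds change, and between which atoms, in the step `CC(C)[C:4]#[N+:2][O-:9].CS[C:8]#[C:6]C>>CS[c:8]1[c:4](C(C)C)[n:2][o:9][c:6]1C`, and what barrier does the calculation give for it? The step drawn here, read from left to right, is a 1,3-dipolar cycloaddition of a nitrile oxide to an alkyne. Two bonds have to be made, C4-C8 and O9-C6, and none has to be broken outright. One molecule is the nitrile oxide: C4 carries an isopropyl group and is triple-bonded to N2, which bears a formal positive charge and is joined to O9, which bears a formal negative charge. The other molecule is the alkyne, whose triple bond C8-C6 has a methylthio group on C8 and a methyl group on C6. C4-N2 drops to a double bond and C8-C6 drops to a double bond in the alternating drawing of the product ring, where N2 and O9 carry no formal charges. At the saddle point the reacting atoms C4, N2, O9, C6 and C8 form a ring of five atoms. As its zero a barrier has the separated molecules; every barrier here is an electronic energy at B3LYP-D3(BJ)/def2-SVP; the structures are the gas-phase ones throughout, and a solvent model is laid on them in single-point calculations. In the gas phase this step's barrier is 8.9 kcal/mol; in a conductor-like polarizable continuum model of toluene it is 10.4 kcal/mol, a shift of +1.5 kcal/mol with the change of medium. Across the 285 steps counted in this class, the shifts centre on a median of +1.1 kcal/mol, with eight of ten inside +0.6 kcal/mol to +1.6 kcal/mol; this step is one of the counted; it lies within that span. Should a further step of the class come up, add 1.1 kcal/mol to its barrier in the gas phase to estimate the one in the conductor-like model of toluene; the margin that goes with the estimate is 0.5 kcal/mol, the farthest that the span runs from its median; what the margin covers is the shift's spread among the counted steps, not a model's error. On the present step 8.9 kcal/mol plus 1.1 kcal/mol comes out at 10.0 kcal/mol, beside 10.4 kcal/mol computed in the conductor-like model of toluene, and that leaves 0.4 kcal/mol, inside the margin; with nothing added the gap would be 1.5 kcal/mol.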